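Start at the reactant end of the path, with the anion `COC(=O)[C:8]1([C:5](=[O:9])[N-:7][O:2][C:6](C)=O)CCC1`. The molecule holds a four-membered carbon ring. You will find one ring carbon, C8, bearing two groups: a methyl ester group and the carbonyl carbon C5. C5 carries the oxygen O9 and the nitrogen N7, and N7 carries the formal negative charge. From N7 a single bond runs to O2, and O2 is joined to C6, the carbonyl carbon of an acetyl group.

Now write out the whole step as drawn: `COC(=O)[C:8]1([C:5](=[O:9])[N-:7][O:2][C:6](C)=O)CCC1>>COC(=O)[C:8]1([N:7]=[C:5]=[O:9])CCC1.C[C:6](=O)[O-:2]`. The step drawn here, read from left to right, is a Lossen rearrangement of an O-acyl hydroxamate anion to an isocyanate and a carboxylate ion.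

Compare the two sides atom by atom. On the right, N7 stands on C8, and C5 sits between N7 and O9 in the isocyanate group. The formal negative charge now sits on the carboxylate ion, which holds O2 and C6. The methyl ester group and the ring stay as they are on C8. So the drawing asks for three changes: C8-N7 forms, C8-C5 breaks and N7-O2 breaks. In the same step C5-N7 rises to a double bond.

Two conventions come in here, and you need both for the rest. The charges are IAO charges and the bond orders are of Wiberg's kind, in the IAO basis. Unless something else is named, barriers are counted from the minimum at the reactant end of the path and given in electronic energy, in a conductor-like polarizable continuum model of water, at B3LYP-D3(BJ)/ma-def2-SVP (with p functions on hydrogen); the geometries were optimised in that medium too. The path runs in one stage.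

Now walk along the path and keep your eye on the atoms C8, N7 and O2. Once 25% of the stretch of the path in which the bonds change lies behind, the electronic energy at B3LYP-D3(BJ)/ma-def2-SVP (with p functions on hydrogen) in a conductor-like polarizable continuum model of water has come to 24.8 kcal/mol above the minimum at the reactant end of the path; C8-N7 measures 2.20 Å (bond order 0.14), C8-C5 measures 1.71 Å (0.67), N7-O2 measures 1.98 Å (0.47).

Do these bonds change together or one after the other? Along the path C8-N7 lags behind N7-O2.

Where does the transition state lie? 35% of the stretch of the path in which the bonds change lies before the transition state.

How high does it stand? The calculation gives a barrier of 28.0 kcal/mol at B3LYP-D3(BJ)/ma-def2-SVP (with p functions on hydrogen) in a conductor-like polarizable continuum model of water, in electronic energy, above the minimum at the reactant end of the path, and beside it stands a barrier of 32.7 kcal/mol at ωB97M-V/def2-TZVP//B3LYP-D3(BJ)/ma-def2-SVP (with p functions on hydrogen) in a conductor-like polarizable continuum model of water, in electronic energy, above the minimum at the reactant end of the path.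

How far have the three bonds come by then? The three forming and breaking bonds have made 48% of their change in bond order at the transition state, on average: by that measure (under 40% early, over 60% late) it is central; where it lies on the way, in per cent of the stretch, is another measure.

Which has come further at the transition state, N7-O2 or C8-C5? At the transition state, N7-O2 is further along than C8-C5.

Look next at C8-N7, the new bond, and at C8-C5, the bond that breaks. Once 76% of the stretch of the path in which the bonds change lies behind, the electronic energy at B3LYP-D3(BJ)/ma-def2-SVP (with p functions on hydrogen) in a conductor-like polarizable continuum model of water has come to 1.1 kcal/mol below the minimum at the reactant end of the path; C8-N7 measures 1.63 Å (bond order 0.75), C8-C5 measures 2.13 Å (0.08), N7-O2 measures 2.65 Å (0.01).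

The path goes on beyond the point at 76% of that stretch: the energy there is still 32.5 kcal/mol above the minimum at the product end of the path. The step has a reaction energy of -33.6 kcal/mol at B3LYP-D3(BJ)/ma-def2-SVP (with p functions on hydrogen) in a conductor-like polarizable continuum model of water, in electronic energy, between the minima at the two ends of the path.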